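I start with what is drawn. The diene is `C/[CH:9]=[CH:6]/[CH:4]=[CH:5]/C#N`, and its four reacting carbons run C9, C6, C4, C5. C9 bears a methyl group. C5 bears a cyano group. The other molecule is `[O:7]=[CH:2]C(F)(F)F`, an aldehyde whose carbon C2 bears a trifluoromethyl group and is double-bonded to O7. C5-C2 forms and C9-O7 forms, so a six-membered ring with one oxygen closes, giving `C[C@H]1C=C[C@@H](C#N)[C@H](C(F)(F)F)O1`. The transition state is the exo one.

What would one say without any number? The forecaster reasoned that the trifluoromethyl group should make C2 electrophilic enough for the aldehyde to add to a carbon diene. It thought the cyano group would drain the diene and spoil the pairing. The forecaster mistook the methyl-bearing end for the nucleophilic one, though the cyano group makes it the electrophilic end, and so argued that it should seek C2, whereas this orientation would send the cyano-bearing end there. The barrier was expected to suffer from both points. For the reaction energy the forecaster reasoned that a strong carbon-oxygen double bond would be given up and that the conjugation with the cyano group would go too, so the release should stay under that of an all-carbon case.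

Now I need energies, and a convention comes with them: unless something else is named, an energy here is an electronic energy at ωB97M-V/def2-TZVP on geometries from B3LYP-D3(BJ)/def2-SVP in the gas phase, and a barrier is counted from the separated molecules. For the saddle point the calculation gives a 17.7 kcal/mol barrier in electronic energy above the separated molecules at ωB97M-V/def2-TZVP//B3LYP-D3(BJ)/def2-SVP in the gas phase. The blind forecast of 27.0 kcal/mol for the barrier in electronic energy above the separated molecules at ωB97M-V/def2-TZVP//B3LYP-D3(BJ)/def2-SVP in the gas phase came out 9.3 kcal/mol too high. Across the whole step I find a -29.6 kcal/mol reaction energy in electronic energy between the separate, relaxed molecules of the two sides at ωB97M-V/def2-TZVP//B3LYP-D3(BJ)/def2-SVP in the gas phase. On that quantity, the blind forecast of -20.0 kcal/mol for the reaction energy in electronic energy between the separate, relaxed molecules of the two sides at ωB97M-V/def2-TZVP//B3LYP-D3(BJ)/def2-SVP in the gas phase came out 9.6 kcal/mol too high.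

Next question: from where do I count? The two partners can form a complex, and from it the same saddle point stands as an 18.5 kcal/mol barrier in electronic energy above the complex of the two partners at ωB97M-V/def2-TZVP//B3LYP-D3(BJ)/def2-SVP in the gas phase. At the level of the geometry, counted from the complex of the two partners the barrier in electronic energy at B3LYP-D3(BJ)/def2-SVP in the gas phase is 3.6 kcal/mol higher than counted from the separated molecules. One caution: in a basis of this size each partner borrows the other's basis functions once the two are close, which lowers the complex and the transition state by a few kcal/mol against the separated molecules (basis-set superposition).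

Then the level, with the geometries kept. Keeping the structures of the saddle point and of the minima on both sides as B3LYP-D3(BJ)/def2-SVP gave them, the barrier in electronic energy above the separated molecules in the gas phase is 11.8 kcal/mol at B3LYP-D3(BJ)/def2-SVP, 11.4 kcal/mol at B3LYP-D3(BJ)/6-31G(d), 17.1 kcal/mol at B3LYP-D3(BJ)/def2-TZVP, 10.3 kcal/mol at PBE0-D3(BJ)/def2-SVP and 17.7 kcal/mol at ωB97M-V/def2-TZVP. For the triple-zeta step alone, going from B3LYP-D3(BJ)/def2-SVP to B3LYP-D3(BJ)/def2-TZVP//B3LYP-D3(BJ)/def2-SVP, in electronic energy in the gas phase, raises the barrier, counted from the separated molecules, by 5.3 kcal/mol. With the other functional, going from B3LYP-D3(BJ)/def2-SVP to PBE0-D3(BJ)/def2-SVP//B3LYP-D3(BJ)/def2-SVP, in electronic energy in the gas phase, lowers the barrier, counted from the separated molecules, by 1.4 kcal/mol.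

The medium comes at the end. For acetonitrile, going from the gas phase to the SMD (solvation model based on density) continuum model of acetonitrile at B3LYP-D3(BJ)/def2-SVP, in electronic energy, moves the barrier, counted from the separated molecules, by 0.9 kcal/mol, which counts as about the same. For toluene, going from the gas phase to the SMD (solvation model based on density) continuum model of toluene at B3LYP-D3(BJ)/def2-SVP, in electronic energy, raises the barrier, counted from the separated molecules, by 1.2 kcal/mol.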